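The bonds that have to be broken in `CC(=O)OC[C:6]1=[CH:2][C@H:7](C)[N:5]=[N:9][CH2:1]1>>CC(=O)OC[C:6](/[CH:2]=[CH:7]\C)=[CH2:1].[N:5]#[N:9]` are C7-N5 and C1-N9. As drawn, from left to right, this step is a retro-Diels-Alder loss of dinitrogen from a 3,6-dihydropyridazine to a diene. The reactant is a six-membered ring of four carbons and two adjacent nitrogens, holding one carbon-carbon double bond and one nitrogen-nitrogen double bond. N5 and N9 share the ring's double bond between nitrogens, with N5 bonded to C7 and N9 bonded to C1. C7 is a stereocentre, drawn with one defined configuration, and carries a methyl group and a hydrogen. C1 is a methylene carbon that links N9 to C6. C6 is doubly bonded to C2, which carries one hydrogen, and C6 also bears a methylene arm ending in the oxygen of an acetate ester. The product side holds two molecules. One is dinitrogen, built from N5 and N9, and N9-N5 rises to a triple bond. The other is an open-chain diene whose chain runs from C1 through C6 and C2 to C7 and its methyl group. In this diene, C7 is an alkene carbon, and the methyl group on C7 and C6 on C2 are drawn cis across C7-C2. C7-C2 rises to a double bond, C6-C1 rises to a double bond with C1 as a methylene end, and C2-C6 drops to a single bond. The energies are electronic, in the gas phase; only the level of the energy changes: the geometries are those of B3LYP-D3(BJ)/def2-SVP; reaction energies are differences between the separate, relaxed molecules of the two sides. From M06-2X/def2-TZVP to ωB97M-V/def2-TZVP this step's reaction energy goes from -33.2 kcal/mol to -31.9 kcal/mol; the shift is +1.3 kcal/mol. Among the 345 steps counted for this class, the median shift is +1.1 kcal/mol and eight of ten fall between +0.6 kcal/mol and +1.8 kcal/mol; this step is among those counted and lies inside that span. On a further step of the class, the estimate of the reaction energy at ωB97M-V/def2-TZVP is the value at M06-2X/def2-TZVP plus 1.1 kcal/mol, give or take 0.7 kcal/mol (how far the span above reaches from its median); that margin is on the change of level alone. This step by the rule: -33.2 kcal/mol plus 1.1 kcal/mol comes to -32.1 kcal/mol, where ωB97M-V/def2-TZVP gives -31.9 kcal/mol; 0.2 kcal/mol apart, inside the margin.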